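`[CH2:2]=[CH:9][CH:8]=[CH2:1].FC[CH:4]=[O:7]`

Six reacting atoms form the ring at the transition state: C1, C8, C9 and C2 from the diene, C4 and O7 from the aldehyde. The hydrogen member as drawn: `[CH2:2]=[CH:9][CH:8]=[CH2:1].FC[CH:4]=[O:7]>>FC[C@@H:4]1[CH2:2][CH:9]=[CH:8][CH2:1][O:7]1`. The methyl member as drawn: `C/[CH:1]=[CH:8]/[CH:9]=[CH2:2].FC[CH:4]=[O:7]>>C[C@H:1]1[CH:8]=[CH:9][CH2:2][C@@H:4](CF)[O:7]1`. In each, C2-C4 forms and C1-O7 forms. C4-O7 drops to a single bond, C2-C9 and C8-C1 drop to single bonds, and C9-C8 rises to a double bond. The two reactions differ in one group, the one on C1: a hydrogen in one, a methyl in the other. That group sits directly on an atom that gains a bond, the diene end that picks up O7.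

Open questions for me. What does a methyl on C1 do to the barrier? What happens at C1-O7, and at C2-C4 on the other end of the diene? Where does each reaction end?

Barrier comes up now. Here the level is ωB97M-V/def2-TZVP//B3LYP-D3(BJ)/def2-SVP in the gas phase, energies are told in electronic energy and a barrier is measured from the separated molecules, save where something else is named. As for the group on C1, going from the hydrogen member to the methyl member lowers the barrier in electronic energy above the separated molecules at ωB97M-V/def2-TZVP//B3LYP-D3(BJ)/def2-SVP in the gas phase by 3.3 kcal/mol, from 22.3 kcal/mol to 19.0 kcal/mol.

Now the two transition states, one bond at a time. The methyl stands on C1. The next bond to ask about is C1-O7. How long is it in each optimised structure? C1-O7 at the transition state of the methyl member, 2.11 Å, is longer than that bond at the transition state of the hydrogen member, 2.06 Å. Over at the other new bond, the calculation has C2-C4 measuring 2.03 Å at the transition state of the hydrogen member, and C2-C4 measuring 2.00 Å at the transition state of the methyl member.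

Lengths alone leave out progress, so bond orders next. The bond orders are of Wiberg's kind, in the IAO basis, at B3LYP-D3(BJ)/def2-SVP. How far has each new bond come in the two members? Set side by side, the two members are about the same in the share of its change in bond order that C2-C4 has made and the share of its change in bond order that C1-O7 has made, all at the transition state.

Both reactions end in a six-membered ring holding one oxygen, `FC[C@@H:4]1[CH2:2][CH:9]=[CH:8][CH2:1][O:7]1` for hydrogen and `C[C@H:1]1[CH:8]=[CH:9][CH2:2][C@@H:4](CF)[O:7]1` for methyl, with C9-C8 as the ring's double bond. For these end points, the reaction energy in electronic energy between the separate, relaxed molecules of the two sides at ωB97M-V/def2-TZVP//B3LYP-D3(BJ)/def2-SVP in the gas phase for the methyl member, -31.1 kcal/mol, is lower than that for the hydrogen member, -29.8 kcal/mol.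

That leaves the barriers at the level of the geometries, where the barrier in electronic energy above the separated molecules at B3LYP-D3(BJ)/def2-SVP in the gas phase for the hydrogen member, 16.4 kcal/mol, is higher than that for the methyl member, 13.4 kcal/mol.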